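Begin at the reactant end of the path, before any bond has started to change. Here is the reaction as drawn, with labels on the reacting atoms: `[F:1][C:4][F:2].COc1ccc(C(C)(C)[C:7]#[CH:3])cc1>>COc1ccc(C(C)(C)[C:7]2=[CH:3][C@:4]2([F:1])[F:2])cc1`. What do you have on the left? Two separate molecules. One is `[F:1][C:4][F:2]`, difluorocarbene: a single carbon, C4, that carries two fluorine atoms, F1 and F2, and is bonded to nothing else. The other is the alkyne `[CH:3]#[C:7]C(C)(C)c1ccc(OC)cc1`, whose triple bond runs between C3 and C7.

What sits on those two alkyne carbons? C3 stands at the end of the chain and carries one hydrogen. C7 carries a carbon that has no hydrogen of its own, and that carbon bears two methyl groups and a benzene ring. The benzene ring has a methoxy group para to that carbon. You have a hydrogen on C3 and a branched carbon group on C7, and the benzene ring stands one carbon away from C7.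

And on the right? The product is `COc1ccc(C(C)(C)[C:7]2=[CH:3][C:4]2([F:1])[F:2])cc1`, one molecule, and it holds a three-membered ring. The members of that ring are C3, C4 and C7.

The step drawn here, read from left to right, is an addition of a singlet carbene to an alkyne (a cyclopropene forms).

Which bonds change on the way across? Both new bonds meet at C4. Two bonds form: C4-C3 and C4-C7. Does any drawn bond break? None does. The link between C3 and C7 stays in place: it is drawn as a triple bond on the left and as a double bond on the right.

What happens to the groups around the reacting atoms? F1 and F2 both stay on C4, which now has four bonds: two to fluorine and two to carbon. C3 keeps its hydrogen. C7 keeps its branched carbon group, with the two methyl groups, the benzene ring and the methoxy group all drawn as they were on the left. The drawn change is confined to the three carbons C3, C4 and C7.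

Counted from the complex of the two partners, the energies are electronic, at B3LYP-D3(BJ)/def2-SVP in the gas phase; how far a bond has come is measured by the share made of its change in Wiberg bond order from end to end of the path.

10.1 kcal/mol is the barrier, -53.6 kcal/mol the reaction energy.

The saddle point has C4-C3 at 2.48 Å (bond order 0.35) and C4-C7 at 1.96 Å (bond order 0.40).

The 45 steps of its class, computed alike, have a median of 26% for how far the two forming bonds have come at the saddle point, and eight of ten lie between 18% and 31%; here it is 36% on the mean: this step lies over the upper end of that span.

Of these steps the half with a reaction energy of -66.8 kcal/mol or under has its saddle points at a median of 26%, the other half at 24%: 2 points apart, the more downhill half the further along, but step by step the tie runs the other way (a correlation of +0.56 between reaction energy and progress): in this class the two halves do not part clearly; this step is of the less downhill half.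

Its class beside two others computed alike, in the order of their median reaction energies; each gives that median and the median of how far the bonds have come at the saddle points: this step's class, 45 steps: -66.8 kcal/mol, 26%; a transfer of two hydrogens from formic acid to a carbonyl group, drawn as one step, 66 steps: -17.7 kcal/mol, 42%; an electrocyclic ring opening of a cyclobutenone to a vinylketene, 632 steps: -1.5 kcal/mol, 59%.

On a next step of this step's class allow for 8 points to either side of the class's median: eight of ten or more of its steps lie within that.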